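`[H]/N=N\[CH:6]([OH:3])[CH2:5]C`

The forecaster thought first of a ring of four atoms, O3, H3, C5 and C6, in which everything would have to take place at one saddle point. What do the structures themselves say? The reactant `[H]/N=N\[CH:6]([OH:3])[CH2:5]C` carries a hydroxyl group and an ethyl group on the same carbon, C6, which also bears the diazenyl group. The products are `C[CH3:5]` and `[H]/N=N\[CH:6]=[O:3]`. Between these pictures H3-O3 breaks, C5-C6 breaks and C5-H3 forms, while the carbon-oxygen bond, drawn single in the reactant, is drawn double in the product.

The forecaster reasoned that a hydrogen bridging an oxygen and a carbon attached to the same C6 could not reach a linear arrangement for its transfer. It therefore expected a barrier above those of hydrogen transfers through rings of six atoms. The forecaster thought that the diazenyl group would help the transition state somewhat by conjugating with the forming carbonyl group. The forecaster judged that nothing would weaken the bond between C5 and C6 specially. The forecaster assumed that the bonds lost would be repaid by the bonds made, so that the transition state should be central. The hydrogen was expected to stand between O3 and C5, a little closer to the oxygen than to the carbon.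

What has to be known first is where the atoms stand at the saddle point. The calculation gives lengths of 1.40 Å for C5-H3 and 1.32 Å for H3-O3 and 2.01 Å for C5-C6 at the transition state.

Lengths alone do not say how much bonding there is, and for that a definition is needed: by bond order is meant the Wiberg bond order in the IAO basis, by charge the IAO charge, at B3LYP-D3(BJ)/def2-SVP on the data set's geometries. On that footing the calculation gives a C5-H3 bond order of 0.28 at the transition state and an H3-O3 bond order of 0.26. For the carbon-carbon bond it gives a C5-C6 bond order of 0.43, and for the carbon-oxygen bond a C6-O3 bond order of 1.16. How far has each bond come between its reactant and product values? On the bond that forms: C5-H3 has made 29% of its change in bond order at the transition state. On the two that break: H3-O3 has made 70% of its change in bond order, and C5-C6 has made 55% of its change in bond order. On the three as a group: the three forming and breaking bonds have made 51% of their change in bond order on average. The calculation also assigns a synchronicity of 0.79 at the transition state.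

Where does the charge sit in the ring? The calculation finds a charge of 0.37 e on H3 at the transition state and a charge of -0.60 e on O3. On the two carbons it finds a charge of 0.26 e on C6 and a charge of -0.42 e on C5.

How high is the saddle point? Before any energy, the convention: what follows is electronic energy at B3LYP-D3/TZVP in the gas phase wherever nothing else is named, with each barrier counted from the reactant as the data set optimised it on its own. The saddle point and the energies, at B3LYP-D3/TZVP, come from the RGD1 data set, which assigned the saddle point to this reaction with a trained classifier and reports no path followed from it at a DFT level; ours, on the data set's geometries, are the bond orders and charges, at B3LYP-D3(BJ)/def2-SVP. The calculation gives a 93.2 kcal/mol barrier in electronic energy at B3LYP-D3/TZVP in the gas phase (above the reactant as the data set optimised it on its own). How do the two sides compare? The calculation gives a reaction energy of 15.0 kcal/mol in electronic energy at B3LYP-D3/TZVP in the gas phase (between the molecules of the two sides, each as the data set optimised it on its own). At this level the calculation thus puts the products higher than the forecaster assumed in expecting the bonds made to repay the bonds lost. For the way back it gives a 78.2 kcal/mol reverse barrier in electronic energy at B3LYP-D3/TZVP in the gas phase (above the separate products, each as the data set optimised it on its own).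

Now the verdicts, item by item. On the forming bond: the blind forecast of 1.40 Å for C5-H3 at the transition state came out exactly right, which counts as a hit. On the oxygen-hydrogen bond: the forecast of 1.22 Å for H3-O3 came out 0.10 Å too short, which counts as a hit. On the position of the saddle point: the blind forecast that the transition state would be central holds: the saddle point is central. On the height: the blind forecast of 72.0 kcal/mol for the barrier in electronic energy at B3LYP-D3/TZVP in the gas phase (above the reactant as the data set optimised it on its own) came out 21.2 kcal/mol too low.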